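Groups on the reacting atoms, straight off the drawing of the reaction: `CC[C:8](=[CH2:9])[CH:7]=[O:1].C1C[CH:2]=[CH:4]1>>CC[C:8]1=[CH:7][O:1][C@@H:2]2CC[C@@H:4]2[CH2:9]1`. In `[CH2:9]=[C:8]([CH:7]=[O:1])CC`, C8 carries an ethyl group, and that is the one carbon substituent outside the reacting chain. C9 is a bare methylene end with two hydrogens. C7 is an aldehyde carbon: it bears one hydrogen, is doubly bonded to O1 and singly bonded to C8. O1 is the carbonyl oxygen and bears nothing else. So O1, C7, C8 and C9 make a chain of four atoms with a double bond at each end and the single bond C8-C7 in the middle. In `[CH:2]1=[CH:4]CC1`, the double bond lies between C2 and C4, inside a four-membered ring. C2 and C4 each bear one hydrogen and one ring methylene, and those two methylenes are bonded to each other. The ring bears no other substituent.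

The step drawn here, read from left to right, is a hetero-Diels-Alder reaction of a heterodiene with an alkene.

Now the bonds, read from the two sides of the arrow. Two bonds form: C9-C4 joins the methylene end to one alkene carbon, and O1-C2 joins the oxygen to the other. C4-C2 drops to a single bond and remains in the product as a ring bond. C7-O1 drops to a single bond. C9-C8 drops to a single bond. C8-C7 rises to a double bond.

The product is `CC[C:8]1=[CH:7][O:1][C@@H:2]2CC[C@@H:4]2[CH2:9]1`. Its new six-membered ring runs through O1, C7, C8, C9, C4 and C2, so it holds one oxygen, and it shares the C4-C2 bond with the old four-membered ring. C8 keeps the ethyl group and C7 keeps its hydrogen, and these two carbons now carry the ring's double bond, with O1 attached at C7. C9 is now a ring methylene between C8 and C4. C2 bears O1, one hydrogen and a ring methylene. C4 bears C9, one hydrogen and a ring methylene.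

The transition state is endo, and at the saddle point the reacting atoms form a ring of six atoms. How far along the path does that saddle point lie, and where does this step stand among its class?

How far a bond has come means the share that it has made of its change in Wiberg bond order between the path's two ends; energies are electronic, at B3LYP-D3(BJ)/def2-SVP, in the gas phase, counted from the complex of the two partners. The step has a barrier of 17.9 kcal/mol and a reaction energy of -33.2 kcal/mol. At the saddle point C9-C4 measures 2.03 Å (bond order 0.47) and O1-C2 measures 2.24 Å (bond order 0.25). At the saddle point the two forming bonds have come 36% of their way on the mean; its class, 165 steps computed alike, has a median of 35%, with eight of ten from 28% to 42%: this step lies inside that span. Up to a reaction energy of -29.0 kcal/mol, their median, these steps make up the more downhill half, with saddle points at a median of 30%; the other half at 39%: in this class the bonds have come less far at the saddle points of the more downhill steps; this step is of the more downhill half. Its class beside two others computed alike, in the order of their median reaction energies; each gives that median and the median of how far the bonds have come at the saddle points: a 1,3-dipolar cycloaddition of an azomethine imine to an alkyne, 57 steps: -58.7 kcal/mol, 24%; this step's class, 165 steps: -29.0 kcal/mol, 35%; a 1,5-electrocyclisation of a vinyldiazo compound to a 3H-pyrazole, 58 steps: -2.4 kcal/mol, 41%. Over the steps of this step's class the bond in C9-C4's place is the further along at the saddle point in 63 of every 100, the one in O1-C2's place in 0; in 37 the two are level or no call can be made; in this step C9-C4 is the further along. Within 7 points of the median of this step's class: there lie eight of ten or more of its steps, and so much a next step of the class has to allow for; less far the more downhill that next step is. At the more reliable ωB97M-V/def2-TZVP the median reaction energy for the 1,5-electrocyclisation of a vinyldiazo compound to a 3H-pyrazole would be about -9 kcal/mol in place of -2.4 kcal/mol.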